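The bonds to make and break stand in `C[N+:8](C)(C)[N-:2][C:9](=[O:5])[c:4]1ccc(Cl)cc1>>C[N:8](C)C.Clc1cc[c:4]([N:2]=[C:9]=[O:5])cc1`. C4-N2 forms. C4-C9 breaks. N2-N8 breaks. I read the atoms next. C4 is the ring carbon that carries the acyl carbon C9. N2 has the negative formal charge and is bonded to both C9 and N8. N8 has the positive formal charge and three methyl groups. C9-N2 rises to a double bond. One product is `CN(C)C`, the other `O=C=Nc1ccc(Cl)cc1`. As drawn, from left to right, this step is a Curtius-type rearrangement of an N-acyl aminimide, the carbon group passing from the acyl carbon to nitrogen as the tertiary amine leaves.

Now the levels. The saddle point and the minima on both sides were optimised at B3LYP-D3(BJ)/def2-SVP in gas phase. Every other level is a single point on those geometries. So I have three questions. How high is this saddle point at the level of its own geometry? What does each other level give for it? How far does each of them stand from that level?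

One convention comes in here: energies are given in electronic energy at B3LYP-D3(BJ)/def2-SVP in the gas phase, unless something else is named, and a barrier is counted from the reactant at its lowest located minimum. I begin at home. The calculation finds a barrier in electronic energy above the reactant at its lowest located minimum at B3LYP-D3(BJ)/def2-SVP in the gas phase that comes to 35.7 kcal/mol. I take the other levels one functional after another, one basis set after another. The list opens with a barrier in electronic energy above the reactant at its lowest located minimum at B3LYP/def2-SVP//B3LYP-D3(BJ)/def2-SVP in the gas phase that comes to 33.7 kcal/mol. A change of basis set brings a barrier in electronic energy above the reactant at its lowest located minimum at B3LYP/6-31G(d)//B3LYP-D3(BJ)/def2-SVP in the gas phase that comes to 32.3 kcal/mol. The second functional brings a barrier in electronic energy above the reactant at its lowest located minimum at PBE0-D3(BJ)/def2-SVP//B3LYP-D3(BJ)/def2-SVP in the gas phase that comes to 39.4 kcal/mol. The third brings a barrier in electronic energy above the reactant at its lowest located minimum at ωB97X-D/def2-SVP//B3LYP-D3(BJ)/def2-SVP in the gas phase that comes to 41.1 kcal/mol. With its second basis set, that functional carries a barrier in electronic energy above the reactant at its lowest located minimum at ωB97X-D/def2-TZVP//B3LYP-D3(BJ)/def2-SVP in the gas phase that comes to 37.7 kcal/mol.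

Now I look at the two ends of the step. Home comes with a reaction energy of -17.3 kcal/mol in electronic energy between the separate, relaxed molecules of the two sides at B3LYP-D3(BJ)/def2-SVP in the gas phase. In the same order, I note a reaction energy of -25.0 kcal/mol in electronic energy between the separate, relaxed molecules of the two sides at B3LYP/def2-SVP//B3LYP-D3(BJ)/def2-SVP in the gas phase. Then I write down a reaction energy of -21.3 kcal/mol in electronic energy between the separate, relaxed molecules of the two sides at B3LYP/6-31G(d)//B3LYP-D3(BJ)/def2-SVP in the gas phase. The second functional has a reaction energy of -14.7 kcal/mol in electronic energy between the separate, relaxed molecules of the two sides at PBE0-D3(BJ)/def2-SVP//B3LYP-D3(BJ)/def2-SVP in the gas phase. The third has a reaction energy of -16.4 kcal/mol in electronic energy between the separate, relaxed molecules of the two sides at ωB97X-D/def2-SVP//B3LYP-D3(BJ)/def2-SVP in the gas phase. Its second basis set has a reaction energy of -18.1 kcal/mol in electronic energy between the separate, relaxed molecules of the two sides at ωB97X-D/def2-TZVP//B3LYP-D3(BJ)/def2-SVP in the gas phase.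

Last question: how far from home is each barrier? I take the dispersion term on its own. At B3LYP-D3(BJ)/def2-SVP, in electronic energy, the D3(BJ) dispersion term raises the barrier, counted from the reactant at its lowest located minimum, by 2.0 kcal/mol. Now the basis set. Going from B3LYP-D3(BJ)/def2-SVP to B3LYP/6-31G(d)//B3LYP-D3(BJ)/def2-SVP, in electronic energy in the gas phase, lowers the barrier, counted from the reactant at its lowest located minimum, by 3.4 kcal/mol (this shift includes the effect of dropping the dispersion correction). On to the second functional. Going from B3LYP-D3(BJ)/def2-SVP to PBE0-D3(BJ)/def2-SVP//B3LYP-D3(BJ)/def2-SVP, in electronic energy in the gas phase, raises the barrier, counted from the reactant at its lowest located minimum, by 3.7 kcal/mol. Then the third functional, one basis set at a time. Going from B3LYP-D3(BJ)/def2-SVP to ωB97X-D/def2-SVP//B3LYP-D3(BJ)/def2-SVP, in electronic energy in the gas phase, raises the barrier, counted from the reactant at its lowest located minimum, by 5.4 kcal/mol. I finish with its second basis set. Going from B3LYP-D3(BJ)/def2-SVP to ωB97X-D/def2-TZVP//B3LYP-D3(BJ)/def2-SVP, in electronic energy in the gas phase, raises the barrier, counted from the reactant at its lowest located minimum, by 2.0 kcal/mol.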